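`C/[N+:4]([CH2-:3])=[CH:2]/c1ccccc1.FC(F)[C:8]#[CH:7]`

What does one nitro group on the phenyl ring at C2 do to the barrier of this ring closure and to its transition state?

The phenyl member as drawn: `C/[N+:4]([CH2-:3])=[CH:2]/c1ccccc1.FC(F)[C:8]#[CH:7]>>C[N:4]1[CH2:3][CH:7]=[C:8](C(F)F)[C@@H:2]1c1ccccc1`. The 4-nitrophenyl member keeps the partner `[CH:7]#[C:8]C(F)F` and swaps the other molecule for `[CH2-:3]/[N+:4](C)=[CH:2]\c1ccc([N+](=O)[O-])cc1`. Reading the labels: N4 stands between C2 and C3, C2 carries the aryl ring, C3 is the methylene end with the formal negative charge, C8 carries the difluoromethyl group and C7 carries a hydrogen. C2-C8 and C3-C7 are the two bonds that form, so a five-membered ring closes. As drawn, C2 and N4 are double-bonded on the left and single-bonded on the right; C7 and C8 are triple-bonded on the left and double-bonded on the right.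

Where the change sits: the aryl ring hangs on C2, an atom that gains a bond, and the nitro group stands on that ring, opposite the carbon joined to C2. Open questions for these notes: does the barrier shift, and in which direction? Does the geometry shift at C2-C8, next to the changed ring, at C3-C7 on the other end, or at both?

Energies now. The level is ωB97M-V/def2-TZVP//B3LYP-D3(BJ)/def2-SVP in the gas phase, the energies are given in electronic energy and a barrier is counted from the separated molecules, unless something else is named. For the barrier itself, from the phenyl member to the 4-nitrophenyl member the barrier in electronic energy above the separated molecules at ωB97M-V/def2-TZVP//B3LYP-D3(BJ)/def2-SVP in the gas phase goes up by 1.6 kcal/mol, from -3.7 kcal/mol to -2.1 kcal/mol.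

Next, the two transition states, one bond at a time. Bond orders are Wiberg bond orders in the IAO basis, at B3LYP-D3(BJ)/def2-SVP. C2 carries the changed ring, and the questions open there, at C2-C8. The two members are about the same in the C2-C8 distance, the share of its change in bond order that C2-C8 has made and the share of its change in bond order that C3-C7 has made, all at the transition state. Then the distance at the methylene end, C3-C7: C3-C7 at the transition state of the phenyl member, 2.42 Å, is longer than that bond at the transition state of the 4-nitrophenyl member, 2.38 Å.

Each member also has its own pair of distances to set side by side. In the phenyl member, C3-C7 at the transition state of the phenyl member, 2.42 Å, is shorter than C2-C8, 2.61 Å. For the 4-nitrophenyl member, C2-C8 at the transition state of the 4-nitrophenyl member, 2.58 Å, is longer than C3-C7, 2.38 Å.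

Where on the path do both sit? The transition state is early in both members.

Where does the step end? Both products carry the new ring: `CN1CC=C(C(F)F)[C@@H]1c1ccccc1` and `CN1CC=C(C(F)F)[C@H]1c1ccc([N+](=O)[O-])cc1`. The reaction energy in electronic energy between the separate, relaxed molecules of the two sides at ωB97M-V/def2-TZVP//B3LYP-D3(BJ)/def2-SVP in the gas phase for the phenyl member, -92.4 kcal/mol, is lower than that for the 4-nitrophenyl member, -89.5 kcal/mol.

One last energy comparison for my later self, on the barriers: the barrier in electronic energy above the separated molecules at B3LYP-D3(BJ)/def2-SVP in the gas phase for the phenyl member, -6.6 kcal/mol, is lower than that for the 4-nitrophenyl member, -4.8 kcal/mol.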